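Before quoting any barrier, look at what is drawn. The five-membered ring of `CO[c:9]1[cH:4][cH:2]o[cH:7]1` holds one oxygen atom, and its carbon C9 carries a methoxy group. C7 sits between C9 and the ring oxygen. C2 sits on the other side of that oxygen, next to C4. The second molecule, `[O:3]=[CH:1]C1CC1`, is an aldehyde whose carbonyl carbon C1 bears a cyclopropyl ring and is double-bonded to O3.

What has to happen to reach `CO[C:9]1=[CH:4][C@@H:2]2[O:3][C@H:1](C3CC3)[C@H:7]1O2`? C7-C1 forms and C2-O3 forms. C9-C4 rises to a double bond, and C7-C9, C2-C4 and C1-O3 drop to single bonds. At the transition state the reacting atoms form a ring of six, and its shape is endo.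

How high is the saddle point? That question cannot be answered until it is settled what is being counted and from where. The convention is this: unless something else is named, an energy here is an electronic energy at ωB97M-V/def2-TZVP on geometries from B3LYP-D3(BJ)/def2-SVP in the gas phase, and a barrier is counted from the separated molecules. With that fixed, the calculation gives a barrier of 22.5 kcal/mol in electronic energy above the separated molecules at ωB97M-V/def2-TZVP//B3LYP-D3(BJ)/def2-SVP in the gas phase.

Is the separated pair the only place to start counting? The two molecules can meet in a complex ahead of the saddle point, and that minimum is a starting point of its own. Taken from there, the same saddle point shows a barrier of 25.1 kcal/mol in electronic energy above the complex of the two partners at ωB97M-V/def2-TZVP//B3LYP-D3(BJ)/def2-SVP in the gas phase.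

How far apart do the two zeros lie at the level that supplied the geometries? In the computed energies, counted from the complex of the two partners the barrier in electronic energy at B3LYP-D3(BJ)/def2-SVP in the gas phase is 4.3 kcal/mol higher than counted from the separated molecules. Keep basis-set superposition in mind: with a double-zeta basis, partners that sit close use each other's basis functions, so the complex and the saddle point both come out a few kcal/mol too low relative to the separated molecules.

What happens to the number when the geometries stay and only the level is changed? Side by side, keeping the structures of the saddle point and of the minima on both sides as B3LYP-D3(BJ)/def2-SVP gave them, the barrier in electronic energy above the separated molecules in the gas phase is 21.6 kcal/mol at B3LYP-D3(BJ)/def2-SVP, 20.7 kcal/mol at B3LYP-D3(BJ)/6-31G(d), 24.7 kcal/mol at B3LYP-D3(BJ)/def2-TZVP, 24.7 kcal/mol at ωB97X-D/def2-TZVP and 22.5 kcal/mol at ωB97M-V/def2-TZVP.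

How does each of these stand against the geometry's own level? For the other double-zeta basis, set against B3LYP-D3(BJ)/def2-SVP, B3LYP-D3(BJ)/6-31G(d)//B3LYP-D3(BJ)/def2-SVP moves the barrier, counted from the separated molecules, by 0.9 kcal/mol, which counts as about the same, both in electronic energy in the gas phase. With the same functional in the triple-zeta basis, set against B3LYP-D3(BJ)/def2-SVP, B3LYP-D3(BJ)/def2-TZVP//B3LYP-D3(BJ)/def2-SVP raises the barrier, counted from the separated molecules, by 3.0 kcal/mol, both in electronic energy in the gas phase. For a different functional, set against B3LYP-D3(BJ)/def2-SVP, ωB97X-D/def2-TZVP//B3LYP-D3(BJ)/def2-SVP raises the barrier, counted from the separated molecules, by 3.1 kcal/mol, both in electronic energy in the gas phase.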